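How high is the barrier of this step, and from where should it be counted?

Let us begin with the drawing: `COC(=O)[c:9]1o[cH:2][cH:5][cH:8]1.COCC[CH:1]=[O:7]>>COCC[C@@H:1]1[C@:9]2(C(=O)OC)O[C@@H:2]([CH:5]=[CH:8]2)[O:7]1`. In the first molecule, C9 of the five-membered ring carries the ester group and is bonded to the ring oxygen. C2 stands on the other side of that oxygen and carries a hydrogen, while C8 and C5 complete the ring between them. In the second molecule, C1 is the aldehyde carbon, doubly bonded to O7, and it carries the methoxyethyl chain. Two bonds form, C9-C1 and C2-O7. C1-O7 drops to a single bond, and C8-C5 rises to a double bond. The reacting atoms form a ring of six atoms at the transition state, and the path is exo.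

As drawn, from left to right, this step is a hetero-Diels-Alder reaction of a diene with a heterodienophile.

The forecaster reasoned that breaking the conjugation of the ring would cost energy. It thought that the strong carbonyl pi bond would shrink the gain from turning two pi bonds into two sigma bonds. The ester group on C9 was expected to slow a reaction in which the ring attacks the carbonyl carbon. The forecaster concluded that these costs should show in the barrier. It judged that the lost conjugation should nearly cancel the gain from the new bonds. The reaction was expected to end slightly below the starting molecules.

For the energies from here on, unless something else is named, barriers are counted from the separated molecules and given in electronic energy, in the gas phase, at ωB97M-V/def2-TZVP//B3LYP-D3(BJ)/def2-SVP. The calculation arrives at a 27.0 kcal/mol barrier in electronic energy above the separated molecules at ωB97M-V/def2-TZVP//B3LYP-D3(BJ)/def2-SVP in the gas phase. On the height of the climb, the blind forecast of 31.0 kcal/mol for the barrier in electronic energy above the separated molecules at ωB97M-V/def2-TZVP//B3LYP-D3(BJ)/def2-SVP in the gas phase lies 4.0 kcal/mol over the calculated value.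

A second starting point is the complex that the two molecules form, the minimum at the reactant end of the path. From there the calculation reaches a 31.5 kcal/mol barrier in electronic energy above the complex of the two partners at ωB97M-V/def2-TZVP//B3LYP-D3(BJ)/def2-SVP in the gas phase. Counted from the complex of the two partners the barrier in electronic energy at B3LYP-D3(BJ)/def2-SVP in the gas phase is 7.8 kcal/mol higher than counted from the separated molecules. The depth of the complex is no sharp number here: in a double-zeta basis close partners borrow each other's basis functions, and that lowers both the complex and the transition state by a few kcal/mol against the separated molecules.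

The next question is the method of calculation. With the saddle point and the minima on both sides kept as optimised at B3LYP-D3(BJ)/def2-SVP, the barrier in electronic energy above the separated molecules in the gas phase comes to 25.0 kcal/mol at B3LYP-D3(BJ)/def2-SVP, 35.4 kcal/mol at B3LYP/6-31G(d), 25.9 kcal/mol at M06-2X/6-311+G(d,p) and 27.0 kcal/mol at ωB97M-V/def2-TZVP. Taken one at a time, set against B3LYP-D3(BJ)/def2-SVP, B3LYP/6-31G(d)//B3LYP-D3(BJ)/def2-SVP raises the barrier, counted from the separated molecules, by 10.4 kcal/mol; both barriers are in electronic energy in the gas phase. Likewise, set against B3LYP-D3(BJ)/def2-SVP, M06-2X/6-311+G(d,p)//B3LYP-D3(BJ)/def2-SVP moves the barrier, counted from the separated molecules, by 0.9 kcal/mol: the two values count as about the same; both barriers are in electronic energy in the gas phase.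

Where the step leads is the last question. The step has a 4.5 kcal/mol reaction energy in electronic energy between the separate, relaxed molecules of the two sides at ωB97M-V/def2-TZVP//B3LYP-D3(BJ)/def2-SVP in the gas phase. The blind forecast of -5.0 kcal/mol for the reaction energy in electronic energy between the separate, relaxed molecules of the two sides at ωB97M-V/def2-TZVP//B3LYP-D3(BJ)/def2-SVP in the gas phase lies 9.5 kcal/mol under the calculated value. The path has a 9.0 kcal/mol reaction energy in electronic energy between the minima at the two ends of the path at ωB97M-V/def2-TZVP//B3LYP-D3(BJ)/def2-SVP in the gas phase. The same path also has a 16.0 kcal/mol reaction energy in electronic energy between the minima at the two ends of the path at B3LYP-D3(BJ)/def2-SVP in the gas phase.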